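`COC(OC)/[C:10](=[CH:6]/[CH-:1][N+:9]#[C:2]C)[CH3:8]`

One group is changed, and it stands on C10: a dimethoxymethyl group in `CC#[N+][CH-]/C=C(\C)C(OC)OC`, a 4-nitrophenyl group in `CC#[N+][CH-]/C=C(\C)c1ccc([N+](=O)[O-])cc1`. Everything else in the two molecules is alike. The step as drawn for the first is `COC(OC)/[C:10](=[CH:6]/[CH-:1][N+:9]#[C:2]C)[CH3:8]>>COC(OC)[C:10](/[CH:6]=[CH:1]\[N:9]=[CH:2]\C)=[CH2:8]`, and for the second `C[C:2]#[N+][CH-:1]/[CH:6]=[C:10](/c1ccc([N+](=O)[O-])cc1)[CH3:8]>>C/[CH:2]=N/[CH:1]=[CH:6]\[C:10](c1ccc([N+](=O)[O-])cc1)=[CH2:8]`. In both, H8 moves from C8 to C2: H8-C8 breaks and H8-C2 forms. C8-C10 rises to a double bond, C10-C6 drops to a single bond, C6-C1 rises to a double bond, and C2-N9 drops from a triple to a double bond. C10 neither gains nor loses a bond to H8. It is the neighbour of C8, the atom that gives H8 up, and from C10 to C2 the chain runs through C6, C1 and N9.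

What has to be known about this change? Does the barrier move at all, and by how much? Does one member pass H8 along differently from the other? Where does each step end?

Barriers need a common footing: unless something else is named, barriers are counted from the minimum at the reactant end of the path and given in electronic energy, in the gas phase, at ωB97M-V/def2-TZVP//B3LYP-D3(BJ)/def2-SVP. On that footing, going from the dimethoxymethyl member to the 4-nitrophenyl member lowers the barrier in electronic energy above the minimum at the reactant end of the path at ωB97M-V/def2-TZVP//B3LYP-D3(BJ)/def2-SVP in the gas phase by 2.3 kcal/mol, from 14.1 kcal/mol to 11.8 kcal/mol. A gap between two barriers leaves open what happens at the saddle point. To look there, two terms need defining: by bond order is meant the Wiberg bond order in the IAO basis, by charge the IAO charge, at B3LYP-D3(BJ)/def2-SVP.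

The group stands next to C8. The bond to ask about is H8-C8, then H8-C2. Has one of them come further than the other in the dimethoxymethyl member? H8-C8 and H8-C2 are about equally far along at the transition state of the dimethoxymethyl member. The question goes again to the 4-nitrophenyl member, and there H8-C8 and H8-C2 are about equally far along at the transition state of the 4-nitrophenyl member. Where on the path does each saddle point lie? The transition state is central in both members. What of the progress of the bonds and the charges on the migrating hydrogen and on the atom it leaves? The two members are about the same in the mean share of their change in bond order that the two forming and breaking bonds have made, the charge on H8, the charge on C8 and the synchronicity, all at the transition state.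

That leaves the atom at the other end of the move. H8 arrives at C2, and the calculation has a charge there for each member: the charge on C2 at the transition state of the dimethoxymethyl member, 0.03 e, is more negative than that at the transition state of the 4-nitrophenyl member, 0.06 e.

How do the two ends of the path compare? The reaction energy in electronic energy between the minima at the two ends of the path at ωB97M-V/def2-TZVP//B3LYP-D3(BJ)/def2-SVP in the gas phase for the dimethoxymethyl member, -22.7 kcal/mol, is higher than that for the 4-nitrophenyl member, -24.5 kcal/mol.

What do the two barriers look like at the level of the geometries themselves? The dimethoxymethyl member has a barrier for the dimethoxymethyl member of 11.8 kcal/mol in electronic energy above the minimum at the reactant end of the path at B3LYP-D3(BJ)/def2-SVP in the gas phase. The 4-nitrophenyl member shows a barrier for the 4-nitrophenyl member of 10.9 kcal/mol in electronic energy above the minimum at the reactant end of the path at B3LYP-D3(BJ)/def2-SVP in the gas phase.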